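The groups at the reacting atoms can be read from the reaction as drawn, `C[C:5](/[CH:7]=[N:1]/c1ccc(-c2ccccn2)cc1)=[N+:2]=[N-:9]>>C[c:5]1[cH:7][n:1](-c2ccc(-c3ccccn3)cc2)[n:9][n:2]1`. As drawn, from left to right, this step is a ring closure of an alpha-diazoimine to a 1,2,3-triazole. In the open-chain reactant, C5 carries a methyl group and is bonded to C7, the imine carbon, which bears one hydrogen. C5 is also the carbon of the diazo group, whose chain runs through N2, with its formal positive charge, to the terminal N9, with its formal negative charge. C7 is double-bonded to N1, and N1 carries the aryl substituent: a benzene ring with, para to N1, a pyridine ring joined through the carbon next to the pyridine nitrogen. The imine nitrogen N1 and the terminal nitrogen N9 are the two ends of a five-atom chain: N1, C7, C5, N2, N9. One bond forms in the step as drawn, N1-N9, and it closes that chain. The N1-C7 and C5-N2 double bonds drop to single bonds, and C7-C5, a single bond in the reactant, gains double-bond character. The new five-membered ring of the product has three adjacent nitrogens, N2, N9 and N1, and two carbons; N1 now bears the aryl substituent as a ring atom, C7 its hydrogen and C5 its methyl group.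

Both barriers count from the minimum at the reactant end of the path, at B3LYP-D3(BJ)/def2-SVP in the gas phase, with geometries and harmonic frequencies of that level; in this class one molecule passes through the saddle point. The energy that vibrations keep at absolute zero, the zero-point energy, differs between starting point and saddle point: that difference is added to the electronic barrier. With zero-point energy the barrier of this step reads 6.4 kcal/mol, in electronic energy 6.6 kcal/mol: they differ by the correction, -0.2 kcal/mol. The class is counted over 38 steps: their median correction is -0.2 kcal/mol, and four in five of them fall between -0.3 kcal/mol and -0.1 kcal/mol; the step told here lies inside that range. With only the electronic barrier of a further step in hand: take off 0.2 kcal/mol, keep 0.1 kcal/mol as margin; at least four of five counted steps lay inside. For this step the median correction gives 6.4 kcal/mol, the computed barrier 6.4 kcal/mol: a gap of 0.0 kcal/mol, inside the margin.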